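`C[C:3](C)=[S+:2][O-:4].C[C:7]#[C:1]C`

Student: If one saddle point is taken to several levels of theory, how far apart do the barriers for this step come out?

Tutor: Two bonds form, C3-C7 and O4-C1. C3-S2 drops to a single bond, and C7-C1 goes from a triple bond to a double bond as drawn. The whole step is `C[C:3](C)=[S+:2][O-:4].C[C:7]#[C:1]C>>C[C:3]1(C)[S:2][O:4][C:1](C)=[C:7]1C`. At the saddle point the reacting atoms form a ring of five atoms. That saddle point and the minima on both sides were optimised at B3LYP-D3(BJ)/def2-SVP in the gas phase, and every other level here is a single point on those geometries.

Two questions are open. How high is the barrier at the level of the geometry, and what does each other level give? Energies are given in electronic energy at B3LYP-D3(BJ)/def2-SVP in the gas phase, unless something else is named, and a barrier is counted from the separated molecules. The calculation finds a barrier in electronic energy above the separated molecules at B3LYP-D3(BJ)/def2-SVP in the gas phase that comes to 16.4 kcal/mol, with a reaction energy of -56.0 kcal/mol in electronic energy between the separate, relaxed molecules of the two sides at B3LYP-D3(BJ)/def2-SVP in the gas phase.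

Now keep the basis set and change the functional. What comes out? Next comes a barrier in electronic energy above the separated molecules at ωB97X-D/def2-SVP//B3LYP-D3(BJ)/def2-SVP in the gas phase that comes to 21.4 kcal/mol, alongside a reaction energy of -60.6 kcal/mol in electronic energy between the separate, relaxed molecules of the two sides at ωB97X-D/def2-SVP//B3LYP-D3(BJ)/def2-SVP in the gas phase. Going from B3LYP-D3(BJ)/def2-SVP to ωB97X-D/def2-SVP//B3LYP-D3(BJ)/def2-SVP, in electronic energy in the gas phase, raises the barrier, counted from the separated molecules, by 5.0 kcal/mol.

Then change the basis set and return to the functional of the geometry's level. This step has a barrier in electronic energy above the separated molecules at B3LYP-D3(BJ)/6-31G(d)//B3LYP-D3(BJ)/def2-SVP in the gas phase that comes to 15.8 kcal/mol, paired with a reaction energy of -55.3 kcal/mol in electronic energy between the separate, relaxed molecules of the two sides at B3LYP-D3(BJ)/6-31G(d)//B3LYP-D3(BJ)/def2-SVP in the gas phase. Going from B3LYP-D3(BJ)/def2-SVP to B3LYP-D3(BJ)/6-31G(d)//B3LYP-D3(BJ)/def2-SVP, in electronic energy in the gas phase, moves the barrier, counted from the separated molecules, by 0.6 kcal/mol, which counts as about the same.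

Keep that second basis set and take another functional. What do we have now? The answer is a barrier in electronic energy above the separated molecules at M06-2X/6-31G(d)//B3LYP-D3(BJ)/def2-SVP in the gas phase that comes to 18.9 kcal/mol, next to a reaction energy of -61.2 kcal/mol in electronic energy between the separate, relaxed molecules of the two sides at M06-2X/6-31G(d)//B3LYP-D3(BJ)/def2-SVP in the gas phase. Going from B3LYP-D3(BJ)/def2-SVP to M06-2X/6-31G(d)//B3LYP-D3(BJ)/def2-SVP, in electronic energy in the gas phase, raises the barrier, counted from the separated molecules, by 2.5 kcal/mol.

Two levels remain, both with one further basis set. The first of them yields a barrier in electronic energy above the separated molecules at PBE0-D3(BJ)/def2-TZVP//B3LYP-D3(BJ)/def2-SVP in the gas phase that comes to 23.4 kcal/mol, along with a reaction energy of -46.4 kcal/mol in electronic energy between the separate, relaxed molecules of the two sides at PBE0-D3(BJ)/def2-TZVP//B3LYP-D3(BJ)/def2-SVP in the gas phase. Going from B3LYP-D3(BJ)/def2-SVP to PBE0-D3(BJ)/def2-TZVP//B3LYP-D3(BJ)/def2-SVP, in electronic energy in the gas phase, raises the barrier, counted from the separated molecules, by 7.0 kcal/mol. The second of them yields a barrier in electronic energy above the separated molecules at ωB97M-V/def2-TZVP//B3LYP-D3(BJ)/def2-SVP in the gas phase that comes to 26.0 kcal/mol, along with a reaction energy of -46.1 kcal/mol in electronic energy between the separate, relaxed molecules of the two sides at ωB97M-V/def2-TZVP//B3LYP-D3(BJ)/def2-SVP in the gas phase. Going from B3LYP-D3(BJ)/def2-SVP to ωB97M-V/def2-TZVP//B3LYP-D3(BJ)/def2-SVP, in electronic energy in the gas phase, raises the barrier, counted from the separated molecules, by 9.6 kcal/mol.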